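I read the drawing first: `C[CH2:3][OH:9].FC(F)[C:7](c1ccccn1)=[O:1]>>C[CH:3]=[O:9].FC(F)[C@H:7](c1ccccn1)[OH:1]`. C7 carries a difluoromethyl group and a pyridine ring, and O1 sits on it as a carbonyl oxygen. The ring nitrogen stands next to the ring carbon bonded to C7. C3 carries a methyl group, H3 and O9, and O9 carries H9. Now the bonds. H3-C7 forms and H9-O1 forms. H3-C3 breaks and O9-H9 breaks. C3-O9 rises to a double bond. C7-O1 drops to a single bond.

As drawn, from left to right, this step is an uncatalysed transfer of two hydrogens from an alcohol to a carbonyl group.

What height comes from the structures alone? The forecaster reasoned that such a transfer without a metal should be costly. It reasoned that the difluoromethyl group and the pyridine ring should draw electron density from C7 and ease the arrival of the hydride. The forecaster judged that a primary alcohol should stabilise the departing hydride less than a secondary one.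

And the energy of the whole step? The forecaster thought that oxidising ethanol would be uphill against an ordinary ketone. It reasoned that the difluoromethyl group should destabilise this carbonyl. It expected the new hydroxyl to gain from a contact with the ring nitrogen. The forecaster concluded that the step should be downhill.

Time to fix the ground for numbers. The setting, unless another is named: electronic energy, ωB97M-V/def2-TZVP//B3LYP-D3(BJ)/def2-SVP, the gas phase, with a barrier measured from the separated molecules. The calculation gives a barrier of 25.8 kcal/mol at ωB97M-V/def2-TZVP//B3LYP-D3(BJ)/def2-SVP in the gas phase, in electronic energy, above the separated molecules. The blind forecast of 40.0 kcal/mol for the barrier in electronic energy above the separated molecules at ωB97M-V/def2-TZVP//B3LYP-D3(BJ)/def2-SVP in the gas phase came out 14.2 kcal/mol too high.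

I turn to the kind of energy and go one term at a time. The zero-point term comes first, with a barrier of 22.5 kcal/mol at ωB97M-V/def2-TZVP//B3LYP-D3(BJ)/def2-SVP in the gas phase, in electronic energy with zero-point energy, above the separated molecules. I commit to the next kind and find a barrier of 21.8 kcal/mol at ωB97M-V/def2-TZVP//B3LYP-D3(BJ)/def2-SVP in the gas phase, in enthalpy, above the separated molecules. Free energy brings a barrier of 35.2 kcal/mol at ωB97M-V/def2-TZVP//B3LYP-D3(BJ)/def2-SVP in the gas phase, in free energy (harmonic, 1 atm), above the separated molecules. Treating the low modes separately, I get a barrier of 35.7 kcal/mol at ωB97M-V/def2-TZVP//B3LYP-D3(BJ)/def2-SVP in the gas phase, in free energy (low modes after Grimme, 1 atm), above the separated molecules.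

One choice remains. For dissolved species, the standard state of a free energy is the fixed concentration at which each molecule is counted, and that replaces the fixed pressure of a gas. With that change I note a barrier of 33.3 kcal/mol at ωB97M-V/def2-TZVP//B3LYP-D3(BJ)/def2-SVP in the gas phase, in free energy (harmonic, 1 M), above the separated molecules. The low-mode treatment then gives a barrier of 33.9 kcal/mol at ωB97M-V/def2-TZVP//B3LYP-D3(BJ)/def2-SVP in the gas phase, in free energy (low modes after Grimme, 1 M), above the separated molecules.

Now I keep the geometries and change the method. Level after level on the same structures (the saddle point and the minima on both sides, from B3LYP-D3(BJ)/def2-SVP), the barrier in electronic energy above the separated molecules in the gas phase reads 16.1 kcal/mol at B3LYP-D3(BJ)/def2-SVP, 25.7 kcal/mol at B3LYP/6-31G(d), 22.3 kcal/mol at M06-2X/6-31G(d), 13.8 kcal/mol at PBE0-D3(BJ)/def2-SVP and 25.8 kcal/mol at ωB97M-V/def2-TZVP. I take the shifts one by one. Set against B3LYP-D3(BJ)/def2-SVP, B3LYP/6-31G(d)//B3LYP-D3(BJ)/def2-SVP raises the barrier, counted from the separated molecules, by 9.6 kcal/mol; both barriers are in electronic energy in the gas phase. Next, set against B3LYP-D3(BJ)/def2-SVP, M06-2X/6-31G(d)//B3LYP-D3(BJ)/def2-SVP raises the barrier, counted from the separated molecules, by 6.2 kcal/mol; both barriers are in electronic energy in the gas phase. Last, set against B3LYP-D3(BJ)/def2-SVP, PBE0-D3(BJ)/def2-SVP//B3LYP-D3(BJ)/def2-SVP lowers the barrier, counted from the separated molecules, by 2.3 kcal/mol; both barriers are in electronic energy in the gas phase.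

Where does the step lead? The path ends with a -3.4 kcal/mol reaction energy at ωB97M-V/def2-TZVP//B3LYP-D3(BJ)/def2-SVP in the gas phase, in electronic energy, between the minima at the two ends of the path. The same path shows a -1.1 kcal/mol reaction energy at B3LYP-D3(BJ)/def2-SVP in the gas phase, in electronic energy, between the minima at the two ends of the path. The separate molecules show a -7.0 kcal/mol reaction energy at ωB97M-V/def2-TZVP//B3LYP-D3(BJ)/def2-SVP in the gas phase, in electronic energy, between the separate, relaxed molecules of the two sides. The blind forecast of -6.0 kcal/mol for the reaction energy in electronic energy between the separate, relaxed molecules of the two sides at ωB97M-V/def2-TZVP//B3LYP-D3(BJ)/def2-SVP in the gas phase came out 1.0 kcal/mol too high, which counts as a hit.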